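`c1ccc(C/[N:6]=[CH:7]/[CH:4]=[CH:1]\[CH3:2])cc1`

Start with what the drawing shows. The nitrogen N6 carries a benzyl group and is doubly bonded to C7. C7 is joined to C4, C4 is doubly bonded to C1, and C1 bears the methyl carbon C2. H2 is one of the three hydrogens on that methyl group. The step as drawn is `c1ccc(C/[N:6]=[CH:7]/[CH:4]=[CH:1]\[CH3:2])cc1>>c1ccc(C[NH:6]/[CH:7]=[CH:4]\[CH:1]=[CH2:2])cc1`. The step drawn here, read from left to right, is a [1,5] sigmatropic shift of hydrogen from a methyl group, cis to the imine carbon and facing the lone pair of nitrogen, to the nitrogen of a 1-azadiene, giving a dienamine. Reading the two sides against each other, H2-C2 breaks and H2-N6 forms. C2-C1 rises to a double bond, and C1-C4 drops to a single bond. C4-C7 rises to a double bond, and C7-N6 drops to a single bond.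

From these structures one would expect a slow shift in an all-carbon chain, because a carbon-hydrogen bond would have to break with little charge stabilisation. The forecaster reasoned that nitrogen as the receiving atom should help somewhat, since its lone pair and the polarity of the imine should let H2 carry partial protonic character. It thought the benzyl group would be a spectator and change little. The forecaster concluded that the barrier should lie somewhat below the all-carbon case. For the end of the step, the forecaster reasoned that the imine would be the more stable form. It judged that conjugation would roughly cancel, since both forms keep a conjugated pair of double bonds. Donation from the nitrogen lone pair into the diene should moderate the gap slightly, and the dienamine should still sit uphill of the imine.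

Now for the energies: unless something else is named, barriers are counted from the reactant at its lowest located minimum and given in electronic energy, in the gas phase, at ωB97M-V/def2-TZVP//B3LYP-D3(BJ)/def2-SVP. The calculation arrives at a barrier that comes to 30.8 kcal/mol in electronic energy above the reactant at its lowest located minimum at ωB97M-V/def2-TZVP//B3LYP-D3(BJ)/def2-SVP in the gas phase. The blind forecast of 33.0 kcal/mol for the barrier in electronic energy above the reactant at its lowest located minimum at ωB97M-V/def2-TZVP//B3LYP-D3(BJ)/def2-SVP in the gas phase lies 2.2 kcal/mol over the calculated value.

Zero-point energy is the vibrational energy a molecule keeps even at absolute zero. With that term included, the step shows a barrier that comes to 28.2 kcal/mol in electronic energy with zero-point energy above the reactant at its lowest located minimum at ωB97M-V/def2-TZVP//B3LYP-D3(BJ)/def2-SVP in the gas phase. Enthalpy comes next, with a barrier that comes to 27.5 kcal/mol in enthalpy above the reactant at its lowest located minimum at ωB97M-V/def2-TZVP//B3LYP-D3(BJ)/def2-SVP in the gas phase. Free energy gives a barrier that comes to 28.9 kcal/mol in free energy (harmonic, 1 atm) above the reactant at its lowest located minimum at ωB97M-V/def2-TZVP//B3LYP-D3(BJ)/def2-SVP in the gas phase. The treatment of the low modes brings a barrier that comes to 29.1 kcal/mol in free energy (low modes after Grimme, 1 atm) above the reactant at its lowest located minimum at ωB97M-V/def2-TZVP//B3LYP-D3(BJ)/def2-SVP in the gas phase. Changing the standard state brings a barrier that comes to 28.9 kcal/mol in free energy (harmonic, 1 M) above the reactant at its lowest located minimum at ωB97M-V/def2-TZVP//B3LYP-D3(BJ)/def2-SVP in the gas phase. The low-mode case then has a barrier that comes to 29.1 kcal/mol in free energy (low modes after Grimme, 1 M) above the reactant at its lowest located minimum at ωB97M-V/def2-TZVP//B3LYP-D3(BJ)/def2-SVP in the gas phase.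

Where does the step lead? The path ends with a 1.4 kcal/mol reaction energy in electronic energy between the minima at the two ends of the path at B3LYP-D3(BJ)/def2-SVP in the gas phase. The same path has a 1.8 kcal/mol reaction energy in electronic energy between the minima at the two ends of the path at ωB97M-V/def2-TZVP//B3LYP-D3(BJ)/def2-SVP in the gas phase. Reactant and product show a 3.5 kcal/mol reaction energy in electronic energy between the reactant and the product, each at its lowest located minimum at ωB97M-V/def2-TZVP//B3LYP-D3(BJ)/def2-SVP in the gas phase. The blind forecast of 6.0 kcal/mol for the reaction energy in electronic energy between the reactant and the product, each at its lowest located minimum at ωB97M-V/def2-TZVP//B3LYP-D3(BJ)/def2-SVP in the gas phase lies 2.5 kcal/mol over the calculated value.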